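Start with the bonds that change in this step: `O=C(OCN1C(=O)C2=C(CCCCC2)S1(=O)=O)c1c(Cl)ccc[c:3]1[Br:2].[Cu:4]<-1([N:1]2CCCC2=O)<-[n]2c(cccc2)-c2[n]1cccc2>>[Cu:4]<-1([N:1]2C(CCC2)=O)([Br:2])(<-[n]2ccccc2-c2[n]1cccc2)[c:3]1c(C(OCN2C(C3=C(CCCCC3)S2(=O)=O)=O)=O)c(ccc1)Cl`

As the drawing has it, Cu4-C3 and Cu4-Br2 form while C3-Br2 breaks. What happens here is the cleavage of an aryl-halogen bond at a neutral copper complex, an oxidative addition. Look at the aryl partner: C3 carries Br2, the neighbouring ring carbon carries an ester, and the carbon after that carries a chlorine atom. The ester chain ends in a cyclic sulfonyl amide, a group far from the moving atoms. The source of both geometries and energies is a neural network potential named OrbMol v2.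

What sits on the metal? The ligands on Cu4 at the start include bipyridine and a deprotonated pyrrolidinone. The pyrrolidinone holds Cu4 through N1, its ring nitrogen, with the carbonyl group beside it, and the bipyridine holds Cu4 through its ring nitrogens. Arrows in the drawing mark ligands that give both electrons of the bond. In the end form, Cu4 carries C3 and Br2 as well, with N1 and the bipyridine still in place.

Does the drawing treat the partners as separate? The two molecules form one complex at the start. Is the aryl halide already on Cu4? At the start the aryl halide lies beside the complex and is not bound to Cu4, so the barrier holds its whole approach. Which spin state do you take? The complex was taken as a singlet throughout.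

Now follow the shape along the path. What happens to the bond that breaks? In the first minimum C3-Br2 is 1.90 Å, at the transition state 2.17 Å, in the second minimum 2.96 Å. And the new bonds on the metal? Cu4-C3 goes from 2.05 Å in the transition structure to 1.88 Å in the second minimum, and Cu4-Br2 is 2.41 Å at the saddle point and 2.35 Å in the second minimum. What about the bond to the pyrrolidinone? Cu4-N1 passes from 1.95 Å in the transition structure to 1.90 Å in the second minimum. How do the angles at Cu4 respond? The angle C3-Cu4-Br2 goes from 58° at the saddle to 88° in the second minimum, and the angle N1-Cu4-C3 goes from 97° at the saddle point to 84° in the second minimum.

OrbMol v2 was fitted to ωB97M-V/def2-TZVPD; a small network taught at this level on like steps corrected the electronic energies. What is included in those energies? Zero-point energy is left out of the electronic energies. Energies are gas-phase electronic energy, counted from the starting form. What must you climb? The answer is a 30.9 kcal/mol barrier. A single arrangement and conformer of the partners was followed, and a lower one is not ruled out. And where do you land? Counted from the start, the final form is 21.3 kcal/mol higher. Standing in the second minimum, you face an activation barrier of 9.6 kcal/mol for the way back. One nitrogen of the chelating ligand is held only loosely by copper once this step has ended.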